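In the reactant `C=[C:6](N)[N+:7]([O-:8])=[C:2](C)C` the nitrogen N7 carries a formal positive charge and three neighbours: the oxygen O8, which bears the formal negative charge, the carbon C2, to which it is joined by a double bond, and the carbon C6. C2 holds two methyl groups. C6 is the inner carbon of a terminal alkene and also holds an amino group. In the product `C=[C:6](N)[C:2](C)(C)[N:7]=[O:8]` the same alkenyl carbon, still with its methylene end and its amino group, sits on C2, and N7 keeps only C2 and O8 as neighbours. The whole change is `C=[C:6](N)[N+:7]([O-:8])=[C:2](C)C>>C=[C:6](N)[C:2](C)(C)[N:7]=[O:8]`. Read from the drawings, the alkenyl group moves from nitrogen to the neighbouring carbon: C2-C6 forms and C6-N7 breaks. In the same step C2-N7 drops to a single bond, N7-O8 rises to a double bond, and both formal charges vanish. C2 ends as a carbon with four single bonds, two of them to its methyl groups. At the saddle point C2, C6 and N7 form a ring of three atoms, and the changing bond N7-O8 lies outside that ring.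

The saddle point and the minima on both sides of it were optimised at B3LYP-D3(BJ)/def2-SVP in the gas phase; each other level enters as a single point on those structures. How high is the barrier of this shift of a carbon group between two adjacent atoms, and how does the number differ among the levels applied to this one saddle point? A convention comes before the energies: unless something else is named, an energy here is an electronic energy at B3LYP-D3(BJ)/def2-SVP in the gas phase, and a barrier is counted from the minimum at the reactant end of the path. For the barrier itself, with the saddle point and the minima on both sides kept as optimised at B3LYP-D3(BJ)/def2-SVP, the barrier in electronic energy above the minimum at the reactant end of the path in the gas phase comes to 51.0 kcal/mol at B3LYP-D3(BJ)/def2-SVP, 51.6 kcal/mol at B3LYP/def2-SVP and 49.9 kcal/mol at ωB97M-V/def2-TZVP.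

The energy of the step, from reactant minimum to product minimum, is a separate question. The geometry's own level yields a reaction energy of 8.9 kcal/mol in electronic energy between the minima at the two ends of the path at B3LYP-D3(BJ)/def2-SVP in the gas phase. With the dispersion term left out, the calculation has a reaction energy of 10.3 kcal/mol in electronic energy between the minima at the two ends of the path at B3LYP/def2-SVP//B3LYP-D3(BJ)/def2-SVP in the gas phase. The third level returns a reaction energy of 4.4 kcal/mol in electronic energy between the minima at the two ends of the path at ωB97M-V/def2-TZVP//B3LYP-D3(BJ)/def2-SVP in the gas phase.

What remains are the shifts of the barrier against the geometry's own level, taken in the same order. As for the dispersion term, at B3LYP-D3(BJ)/def2-SVP, in electronic energy, the D3(BJ) dispersion term moves the barrier, counted from the minimum at the reactant end of the path, by 0.6 kcal/mol, which counts as about the same. For the last level, in electronic energy in the gas phase, the change from B3LYP-D3(BJ)/def2-SVP to ωB97M-V/def2-TZVP//B3LYP-D3(BJ)/def2-SVP lowers the barrier, counted from the minimum at the reactant end of the path, by 1.1 kcal/mol.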